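`COc1ccc([S@+]([O-])c2ccc([C@@H:8](C3CCCCC3)[N:7]3[CH2:2][CH2:3][N:6]([CH:5]4CCCCC4)[CH2:1][CH2:4]3)cc2)cc1`

The molecule is built from a piperazine ring, a pair of cyclohexyl rings and a pair of benzene rings. A methoxy-bearing benzene ring is joined through a sulfoxide sulfur to a second benzene ring, and that ring is bonded to C8, which also carries a cyclohexyl ring and is bonded to N7 of the piperazine. Across the piperazine, N6 is bonded to C5, a carbon of the other cyclohexyl ring. The structure is `COc1ccc([S@+]([O-])c2ccc([C@@H:8](C3CCCCC3)[N:7]3[CH2:2][CH2:3][N:6]([CH:5]4CCCCC4)[CH2:1][CH2:4]3)cc2)cc1`. Read off the drawing, the moving atoms C4-C1-N6-C3-C2-N7 trace the piperazine ring, with C4 and N7 bonded to close it. The motion is a piperazine ring leaving its chair. The ring bonds C1-C4 and C2-C3 are its ethylene bridges, and each bridge links N6 to N7. The neural network potential OrbMol v2 yielded both energies and geometries. The chair is the one in which C5 on N6 is equatorial and C8 on N7 is equatorial.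

The forecaster reasoned that leaving this chair meant twisting about the bonds C1-C4 and C2-C3 and the carbon-nitrogen bonds of the ring, which forced partial eclipsing along the ethylene bridges. The forecaster took a carbon-only ring as the yardstick and judged that the shorter carbon-nitrogen bonds stiffened the ring while the ease with which nitrogen flattens and inverts loosened it, the effects roughly cancelling. The substituents then tipped the estimate upward, for C8 carried both a cyclohexyl and an aryl ring and crowded N7, and as the ring twisted it brushed against the hydrogens on C2 and C4. The distant sulfoxide and methoxy group were set aside as hardly relevant, and dispersion contact between the substituents was judged not decisive. The end state was taken to be a twist-boat, which kept some torsional strain yet avoided flagpole contacts across N6 and N7, and it was placed well above the chair with a shallow return barrier.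

The calculation gives the following. From the chair the ring moves to a boat-like form. The total pucker of the ring goes from 0.59 Å in the chair to 0.60 Å in the transition state and to 0.70 Å in the boat-like form. In the chair the sum of the three bond angles at N7 is about 340°, at the transition state 338°, in the boat-like form about 340°. The zero is the starting minimum, with gas-phase electronic energy. The step from the chair needs a climb of 11.8 kcal/mol to the saddle point. The barrier is that of one starting conformer. On the barrier the forecaster said 10.8 kcal/mol, which is 1.0 kcal/mol too low. The step ends 8.6 kcal/mol above its start. On end minus start the forecaster named 6.5 kcal/mol, which is 2.1 kcal/mol too low. The potential mimics ωB97M-V with def2-TZVPD. The boat-like form sits behind a barrier of 3.2 kcal/mol for the way back. The step ends before the inverted chair, which was not computed.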